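Notes on the two ways these partners can add. The azide `COC(=O)[N:6]=[N+:1]=[N-:2]` carries a methoxycarbonyl group on N6; N1 is the central nitrogen and N2 the bare terminal one. The alkene `CCO[C:8](C)=[CH2:3]` carries an ethoxy group and a methyl group on C8, while C3 is a plain methylene end with two hydrogens. So each partner has one substituted end and one open end, and two pairings are possible.

Pairing one, substituted carbon at substituted nitrogen: N6-C8 forms and N2-C3 forms, as in `COC(=O)[N:6]=[N+:1]=[N-:2].CCO[C:8](C)=[CH2:3]>>CCO[C@@:8]1(C)[N:6](C(=O)OC)[N:1]=[N:2][CH2:3]1`. The ethoxy-bearing carbon ends up bonded to the ester-bearing nitrogen in `CCO[C@:8]1(C)[CH2:3][N:2]=[N:1][N:6]1C(=O)OC`. Pairing two, substituted carbon at terminal nitrogen: N6-C3 forms and N2-C8 forms, as in `COC(=O)[N:6]=[N+:1]=[N-:2].CCO[C:8](C)=[CH2:3]>>CCO[C@@:8]1(C)[N:2]=[N:1][N:6](C(=O)OC)[CH2:3]1`. The ring `CCO[C@:8]1(C)[CH2:3][N:6](C(=O)OC)[N:1]=[N:2]1` has the ethoxy-bearing carbon bonded to the terminal nitrogen, and the ester-bearing nitrogen sits next to the methylene carbon. Both rings are five-membered, with three nitrogens in a row and two carbons. In both drawings C8-C3 drops to a single bond and N6-N1 drops to a single bond.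

What would one guess from the structures alone? The forecaster reasoned that the ester group on N6 would make the azide the electron-poor partner. It expected that the ethoxy and methyl groups on C8 would push electron density onto C3. The forecaster argued that N2 would be the most electrophilic site of the azide and that C3 should be the main nucleophilic carbon. Matching the largest lobes should then join N2 to C3 and leave N6-C8 to close the ring. In the alternative, N2 would have to attack the less nucleophilic C8. The forecaster expected that the substituted carbon at substituted nitrogen path would have the lower barrier, and it guessed a size for the gap.

Energies are given in electronic energy at ωB97M-V/def2-TZVP//B3LYP-D3(BJ)/def2-SVP in the gas phase and a barrier is counted from the separated molecules, unless something else is named. The blind forecast that the substituted carbon at substituted nitrogen path would have the lower barrier holds: the barrier in electronic energy above the separated molecules at ωB97M-V/def2-TZVP//B3LYP-D3(BJ)/def2-SVP in the gas phase on the substituted carbon at terminal nitrogen path, 26.7 kcal/mol, is higher than that on the substituted carbon at substituted nitrogen path, 18.5 kcal/mol. Now the size of the separation. The blind forecast of 6.0 kcal/mol for the gap by which the substituted carbon at substituted nitrogen path would lie below the other, both barriers taken in electronic energy above the separated molecules at ωB97M-V/def2-TZVP//B3LYP-D3(BJ)/def2-SVP in the gas phase, came out 2.2 kcal/mol too small. In the calculation, the barrier in electronic energy above the separated molecules at ωB97M-V/def2-TZVP//B3LYP-D3(BJ)/def2-SVP in the gas phase of the substituted carbon at terminal nitrogen path lies 8.2 kcal/mol above that of the substituted carbon at substituted nitrogen path. The substituted carbon at substituted nitrogen path is favoured over the substituted carbon at terminal nitrogen path, of the paths computed.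

The ring products come next: the reaction energy in electronic energy between the separate, relaxed molecules of the two sides at ωB97M-V/def2-TZVP//B3LYP-D3(BJ)/def2-SVP in the gas phase on the substituted carbon at substituted nitrogen path, -29.5 kcal/mol, is lower than that on the substituted carbon at terminal nitrogen path, -28.3 kcal/mol. One more pair of barriers belongs beside these. The barrier in electronic energy above the separated molecules at B3LYP-D3(BJ)/def2-SVP in the gas phase on the substituted carbon at terminal nitrogen path, 18.7 kcal/mol, is higher than that on the substituted carbon at substituted nitrogen path, 10.2 kcal/mol.

Now to the two transition states, each a ring of five reacting atoms. By bond order is meant the Wiberg bond order in the IAO basis, by charge the IAO charge, at B3LYP-D3(BJ)/def2-SVP. The transition state is early in both paths. How far have the new bonds come? The mean share of their change in bond order that the two forming bonds have made at the transition state of the substituted carbon at substituted nitrogen path, 30%, and that at the transition state of the substituted carbon at terminal nitrogen path, 35%, are about the same. Next, the balance between the two forming bonds on each path. The synchronicity at the transition state of the substituted carbon at terminal nitrogen path, 0.99, is larger than that at the transition state of the substituted carbon at substituted nitrogen path, 0.60. On the substituted carbon at substituted nitrogen path the two bonds can be set side by side: at the transition state of the substituted carbon at substituted nitrogen path, N6-C8 is less advanced than N2-C3.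

Then the charges, beginning with the alkene carbons. These carry 0.29 e on C8 at the transition state of the substituted carbon at substituted nitrogen path and -0.32 e on C3. The same two carbons carry 0.22 e on C8 at the transition state of the substituted carbon at terminal nitrogen path and -0.28 e on C3. At the terminal nitrogen, the charge on N2 at the transition state of the substituted carbon at terminal nitrogen path, -0.16 e, is more negative than that at the transition state of the substituted carbon at substituted nitrogen path, -0.11 e. At the ester-bearing nitrogen, the charge on N6 at the transition state of the substituted carbon at substituted nitrogen path, -0.30 e, is more negative than that at the transition state of the substituted carbon at terminal nitrogen path, -0.22 e.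

Does the barrier go with the charge on N6 at the transition state?

In this pair the lower barrier in electronic energy above the separated molecules at ωB97M-V/def2-TZVP//B3LYP-D3(BJ)/def2-SVP in the gas phase goes with the more negative charge on N6 at the transition state.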